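`[CH:2]#[CH:6].C1CCC([S:4][OH:9])C1>>C1CCC([S@@:4]([CH:6]=[CH2:2])=[O:9])C1`

`[CH:2]#[CH:6].c1cncc([S:4][OH:9])c1>>c1cncc([S@:4]([CH:6]=[CH2:2])=[O:9])c1`

One class holds both reactions shown: taken from left to right as drawn, either one is a syn addition of a sulfenic acid to an alkyne over five centres, giving the vinyl sulfoxide.

Same in the cyclopentyl member and the 3-pyridyl member: the left-hand side holds the alkyne, its two carbons C2 and C6 joined by a triple bond, and beside it a sulfenic acid, in which sulfur S4 carries O9 and O9 carries H9. The right-hand side of each holds one molecule, the vinyl sulfoxide. It has two bonds that the left-hand side lacks: C2-H9 and C6-S4. O9-H9 is gone. C2-C6 is a double bond on the right-hand side, and the sulfur-oxygen bond, single on the left-hand side, is drawn double. S4 there bears C6, O9 and its group; C2 is a methylene end, with the former H9 as one of its two hydrogens.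

The one group that changes is the group on S4. In the cyclopentyl member that group is a saturated five-membered carbon ring, in the 3-pyridyl member a six-membered ring holding one nitrogen. On both sides of each reaction the group stands directly on S4, an atom whose bonds change, attached through a ring carbon. In the 3-pyridyl member the ring nitrogen lies two bonds from that carbon and three from S4.

One definition serves both members: right-hand side less left-hand side, taken between the separate, relaxed molecules of the two sides; reaction energies are ranked with their signs, the more negative being the lower, and not ranked at 1.0 kcal/mol or less apart; neither the kind of energy nor the level changes: each number is an electronic reaction energy at B3LYP-D3(BJ)/def2-SVP; in the solvent model no structure is relaxed again: reactants and products stand as optimised in the gas phase.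

In the gas phase the reaction energy of the cyclopentyl member is -30.7 kcal/mol and that of the 3-pyridyl member -25.9 kcal/mol: a difference of 4.8 kcal/mol, and the cyclopentyl member lies lower.

For the reaction energy in a conductor-like polarizable continuum model of acetonitrile the calculation returns -29.4 kcal/mol for the cyclopentyl member and -23.9 kcal/mol for the 3-pyridyl member; the two differ by 5.5 kcal/mol, with the cyclopentyl member the lower.

The 3-pyridyl member's reaction energy less the cyclopentyl member's equals the energy of an exchange on paper, in which the 3-pyridyl member's reaction runs forwards and the cyclopentyl member's backwards.

Between the gas phase and the conductor-like model of acetonitrile the shifts in reaction energy are +1.3 kcal/mol for the cyclopentyl member, +2.0 kcal/mol for the 3-pyridyl member: the difference goes from +4.8 kcal/mol to +5.5 kcal/mol, a change of 0.7 kcal/mol.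

For this class the count runs over 279 pairs, which draw on 200 reactions: a reaction energy shifts by 0.9 kcal/mol in the median, a difference by 0.5 kcal/mol (sizes only); eight in ten differences change by 1.0 kcal/mol at most; a lower member can be named in the gas phase in 191 pairs: in the conductor-like model of acetonitrile the same member is lower in 176, the other in none, and the call is too close in 15; the pairs counted for the class include this pair.

For a pair of the class that was not counted, the difference in the gas phase is kept as the estimate in the conductor-like model of acetonitrile, with 1.0 kcal/mol either way covering eight cases out of ten; the lower member stays the lower in 176 of 191 pairs that can be ranked; a difference changes by 0.5 kcal/mol in the median, a reaction energy on its own shifts by 0.9 kcal/mol: more, though not twice as much; the 1.0 kcal/mol reflects how the differences scatter, not how accurate the continuum model is.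

Held against that rule, this pair's difference changes by 0.7 kcal/mol, within the rule's 1.0 kcal/mol; the cyclopentyl member stays the lower member, in the gas phase and in the conductor-like model of acetonitrile.

How often such an estimate holds was counted on some computed cases of the class; for further cases it may hold less often.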